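A: The forecaster could see the structures and which bonds change; it could see no number of the calculation. The reaction as drawn is `c1c([CH:4]=[O:10])n2c(COC([C@H]2Cc2ccc(O)cc2)=O)c1.[C@H]1(CCC[N:1]1[C:7]1=[CH:9]COCC1)[C:11](=O)[OH:3]>>[N+:1]1(=[C:7]2\[C@@H:9](COCC2)[C@@H:4]([OH:10])c2ccc3n2[C@H](Cc2ccc(O)cc2)C(OC3)=O)/[C@H]([C:11]([O-:3])=O)CCC1`

B: What can be read off that?

A: The drawing shows an addition of a proline enamine to an aldehyde. In the substrate, C4 is the aldehyde carbon, carries O10 and sits on a pyrrole ring. In the pyranone proline enamine, N1 is bonded to C7, C7 is double-bonded to C9, and H3 sits on O3 of the carboxylic acid group. C4-C9 forms, O10-H3 forms and H3-O3 breaks. C7-C9 becomes single, N1-C7 becomes double and O10-C4 becomes a single bond. In the product, N1 bears a positive formal charge and O3 a negative one.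

B: What was the reasoning on the barrier?

A: The forecaster reasoned that the pyrrole nitrogen would donate into the carbonyl group and make C4 less electrophilic. It expected the frame around the ring to withdraw too weakly to offset this. The forecaster thought the ring oxygen of the enamine would slightly reduce the nucleophilicity of C9. It also argued that the contact between acid and carbonyl group would be partly sacrificed, which should add to the barrier. The forecaster concluded that the barrier would exceed that of a simple aliphatic aldehyde.

B: And the moving proton?

A: The forecaster reasoned that the push from N1 would make O10 strongly basic. It expected that oxygen to be a relatively good proton acceptor. H3 should lie close to the centre between the two oxygens. The forecaster judged that O3 would hold it slightly more tightly, since the alkoxide character would be incomplete.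

B: Now the calculation.

A: OrbMol v2 (a neural network potential) gave the structures and energies. Here, gas-phase electronic energy is meant, counted from the partners' complex.

B: How high is the climb?

A: The calculation arrives at a 14.3 kcal/mol barrier. The blind guess of 15.0 kcal/mol for the barrier lay 0.7 kcal/mol too high. Next comes a 1.8 kcal/mol reaction energy from the first minimum to the last. The start is one located arrangement of the partners, in one conformer, which need not be the lowest.

B: What does the saddle point look like at the new carbon-carbon bond?

A: The bond orders are Wiberg values, computed with GFN2-xTB. The computed structure shows a C4-C9 bond order of 0.42 in the transition state and C4-C9 measuring 1.98 Å in the transition state. The product side has C4-C9 at 1.58 Å at the product end of the path.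

B: And the bonds around it?

A: The saddle point shows a C7-C9 bond order of 1.33 in the transition state, an N1-C7 bond order of 1.38 and an O10-C4 bond order of 1.40. In the carboxyl group it has an O3-C11 bond order of 1.24.

B: Now O10-H3.

A: At the transition state there is an O10-H3 bond order of 0.18 and O10-H3 measuring 1.46 Å at the saddle point. The forecast of 1.25 Å for O10-H3 was 0.21 Å too short. The product side has O10-H3 measuring 1.00 Å at the product end of the path.

B: And the bond that breaks?

A: The reactant side has H3-O3 measuring 0.98 Å at the reactant end. The saddle point shows an H3-O3 bond order of 0.65 at the saddle point and H3-O3 measuring 1.05 Å at the transition state. The guess of 1.18 Å for H3-O3 came out 0.13 Å too long. The potential stands in for ωB97M-V/def2-TZVPD. A shift fitted to DFT on like steps lowered the energy of the saddle point by three tenths of a kcal/mol. Zero-point energy is not part of the electronic energies, and a hydrogen moves in this step.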